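Take the bonds that have to be made in `CC(=O)/[CH:6]=[N+:3](/C)[O-:4].CCO[C:2](C)=[CH2:5]>>CCO[C@:2]1(C)[O:4][N:3](C)[C@@H:6](C(C)=O)[CH2:5]1`: C6-C5 and O4-C2. No bond breaks as drawn. C6-N3 drops to a single bond, and C5-C2 drops to a single bond. The step drawn here, read from left to right, is a 1,3-dipolar cycloaddition of a nitrone to an alkene.

Now, class, look at the two partners one at a time and see what each atom carries. In `CC(=O)/[CH:6]=[N+:3](/C)[O-:4]` you have C6, which bears a hydrogen and the acetyl group and is double-bonded to N3. N3 carries a methyl group and O4, with a formal plus charge on N3 and a formal minus charge on O4. In `CCO[C:2](C)=[CH2:5]` you find C2, which bears the ethoxy group and a methyl group, joined by its double bond to C5, a methylene end.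

Read the labels across the arrow and you see the pairing. The three-atom unit C6, N3, O4 has two outer atoms, and these are the ones that gain a partner: C6 is bonded to C5, and O4 is bonded to C2. The product `CCO[C@:2]1(C)[O:4][N:3](C)[C@@H:6](C(C)=O)[CH2:5]1` carries a ring of five atoms. Walk round that ring and you pass O4, N3, C6, C5 and C2. The ethoxy and methyl groups sit on C2, the acetyl group sits on C6, and the methyl group sits on N3. Neither N3 nor O4 carries a formal charge there. The transition state that the calculation follows is exo, and s-trans at the carbonyl group on C6. Endo and exo go by the alkene's methyl group here, and not by its ether group.

Now the numbers. The setting, unless another is named: electronic energy, B3LYP-D3(BJ)/def2-SVP, the gas phase, with a barrier measured from the complex of the two partners. The bond orders are of Wiberg's kind, in the IAO basis.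

Keep your eye on the atom pairs C6-C5 and O4-C2: 4% into the stretch of the path in which the bonds change, the electronic energy at B3LYP-D3(BJ)/def2-SVP in the gas phase stands at 5.9 kcal/mol above the complex of the two partners; C6-C5 is 2.64 Å long (bond order 0.07), O4-C2 is 2.57 Å long (0.06).

How high is the barrier? The climb comes to a 14.5 kcal/mol barrier at B3LYP-D3(BJ)/def2-SVP in the gas phase, in electronic energy, above the complex of the two partners. Right beside it stands a 17.0 kcal/mol barrier at ωB97M-V/def2-TZVP//B3LYP-D3(BJ)/def2-SVP in the gas phase, in electronic energy, above the complex of the two partners.

Where does the transition state lie? In the calculation, 43% of the stretch of the path in which the bonds change lies before the transition state.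

Is that transition state early or late? Early or late is judged here by the bond orders: on average the two forming bonds have come 36% of their way at the transition state (early under 40%, late over 60%), which makes it early; the place on the way, in per cent of the stretch, is a second measure.

The path runs in one stage.

Now turn to C6-C5 and O4-C2 once more: 100% into the stretch of the path in which the bonds change, the electronic energy at B3LYP-D3(BJ)/def2-SVP in the gas phase stands at 18.3 kcal/mol below the complex of the two partners; C6-C5 is 1.57 Å long (bond order 0.95), O4-C2 is 1.54 Å long (0.85).

The path goes on beyond the point at 100% of that stretch: the energy there is still 6.9 kcal/mol above the minimum at the product end of the path. The calculation gives a -25.2 kcal/mol reaction energy at B3LYP-D3(BJ)/def2-SVP in the gas phase, in electronic energy, between the minima at the two ends of the path.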